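`COCC(=O)[N:3]1[CH:5]=[CH:7][CH2:6]1`

We have one bond to break and none to make, N3-C6, in the step `COCC(=O)[N:3]1[CH:5]=[CH:7][CH2:6]1>>COCC(=O)/[N:3]=[CH:5]/[CH:7]=[CH2:6]`. The step drawn here, read from left to right, is a ring opening of N-acyl-2-azetines to N-acyl-1-azadienes. Let us read the drawing slowly. The reactant holds a four-membered ring. Going round it we meet N3, C5, C7 and C6, and C6 closes back onto N3. C5 and C7 share the double bond of the ring, C6 is the methylene carbon, and N3 carries the acyl group, with its carbonyl and its methoxy end outside the ring. On the right of the arrow the ring has gone, and the chain runs N3, C5, C7, C6. Three further bonds change their drawn order: N3-C5 rises to a double bond, C7-C6 rises to a double bond, and C5-C7 drops to a single bond.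

One convention goes on the board now: bond orders are Wiberg bond orders in the IAO basis and charges are IAO charges, at B3LYP-D3(BJ)/def2-SVP. Then we have our questions for the saddle point. How long is N3-C6 there? How far have the three other bonds moved by then? Does charge gather at either end of the breaking bond? And how high is the pass?

Start with the distance. The reactant has an N3-C6 distance of 1.48 Å at the reactant end of the path, and the saddle point has an N3-C6 distance of 2.05 Å at the transition state. N3-C6 has covered 47% of the way to its product bond order, and the optimised structure has a bond order of 0.55 for N3-C6. In the same structure the remaining bonds show a bond order of 1.37 for N3-C5, a bond order of 1.33 for C7-C6 and a bond order of 1.52 for C5-C7. The transition state is central, and along the path the bonds change in one stage.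

Now we look at the two ends of the bond that is breaking. N3 carries -0.16 e on N3 at the reactant end of the path and then -0.25 e on N3 at the transition state. C6 carries -0.12 e on C6 at the reactant end of the path and then -0.11 e on C6 at the transition state.

That brings us to the height of the pass. Unless the sentence names something else, read every energy as electronic energy at ωB97M-V/def2-TZVP on geometries from B3LYP-D3(BJ)/def2-SVP in the gas phase and every barrier as measured from the minimum at the reactant end of the path. The calculation gives a barrier that comes to 37.2 kcal/mol above the minimum at the reactant end of the path, in electronic energy at ωB97M-V/def2-TZVP//B3LYP-D3(BJ)/def2-SVP in the gas phase. Where does the step end? For the open-chain product, the computed profile has a reaction energy that comes to -7.2 kcal/mol between the minima at the two ends of the path, in electronic energy at ωB97M-V/def2-TZVP//B3LYP-D3(BJ)/def2-SVP in the gas phase.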